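What has to be made in `[CH:8]#[N+:7][NH-:9].C[C:6](C1OCCO1)=[CH2:3]>>C[C@:6]1(C2OCCO2)[CH:8]=[N:7][NH:9][CH2:3]1`? Two new bonds, C8-C6 and N9-C3. No bond is drawn as lost altogether. C6-C3 drops to a single bond, and C8-N7, drawn triple on the left, stands double on the right. C8 carries one hydrogen, N7 the formal positive charge, and N9 one hydrogen and the formal negative charge. On the other partner, C6 bears a methyl group and a ring with two oxygens, and C3 is a methylene end. The step drawn here, read from left to right, is a 1,3-dipolar cycloaddition of a nitrile imine to an alkene.

What has to be known before any barrier can be read? Its source, to begin with. The saddle point and the minima on both sides were optimised at B3LYP-D3(BJ)/def2-SVP in gas phase, and at the saddle point the reacting atoms form a ring of five atoms. Each further level here is a single point on those structures. That leaves three open questions. How high is the barrier at the level of the geometry? How far does the number differ from level to level? And what becomes of the reaction energy?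

Energies are given in electronic energy at B3LYP-D3(BJ)/def2-SVP in the gas phase and a barrier is counted from the separated molecules, unless something else is named. For the step as drawn, the calculation gives a barrier that comes to 5.3 kcal/mol above the separated molecules, in electronic energy at B3LYP-D3(BJ)/def2-SVP in the gas phase. Between the two sides stands a reaction energy of -62.6 kcal/mol between the separate, relaxed molecules of the two sides, in electronic energy at B3LYP-D3(BJ)/def2-SVP in the gas phase.

A sceptic asks next what a second level makes of this saddle point. Take PBE0-D3(BJ)/def2-TZVP. Its single points yield a barrier that comes to 6.9 kcal/mol above the separated molecules, in electronic energy at PBE0-D3(BJ)/def2-TZVP//B3LYP-D3(BJ)/def2-SVP in the gas phase. The two sides then stand at a reaction energy of -66.8 kcal/mol between the separate, relaxed molecules of the two sides, in electronic energy at PBE0-D3(BJ)/def2-TZVP//B3LYP-D3(BJ)/def2-SVP in the gas phase. With B3LYP-D3(BJ)/def2-SVP as the reference, PBE0-D3(BJ)/def2-TZVP//B3LYP-D3(BJ)/def2-SVP gives a barrier, counted from the separated molecules, that is 1.6 kcal/mol higher, in electronic energy in the gas phase.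

What height comes from M06-2X/def2-TZVP? The answer is a barrier that comes to 9.5 kcal/mol above the separated molecules, in electronic energy at M06-2X/def2-TZVP//B3LYP-D3(BJ)/def2-SVP in the gas phase. For the whole step there is a reaction energy of -64.8 kcal/mol between the separate, relaxed molecules of the two sides, in electronic energy at M06-2X/def2-TZVP//B3LYP-D3(BJ)/def2-SVP in the gas phase. With B3LYP-D3(BJ)/def2-SVP as the reference, M06-2X/def2-TZVP//B3LYP-D3(BJ)/def2-SVP gives a barrier, counted from the separated molecules, that is 4.2 kcal/mol higher, in electronic energy in the gas phase.

And ωB97M-V/def2-TZVP? This calculation arrives at a barrier that comes to 8.4 kcal/mol above the separated molecules, in electronic energy at ωB97M-V/def2-TZVP//B3LYP-D3(BJ)/def2-SVP in the gas phase. Its figure for the two sides is a reaction energy of -67.7 kcal/mol between the separate, relaxed molecules of the two sides, in electronic energy at ωB97M-V/def2-TZVP//B3LYP-D3(BJ)/def2-SVP in the gas phase. With B3LYP-D3(BJ)/def2-SVP as the reference, ωB97M-V/def2-TZVP//B3LYP-D3(BJ)/def2-SVP gives a barrier, counted from the separated molecules, that is 3.1 kcal/mol higher, in electronic energy in the gas phase.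

One name remains, ωB97X-D/6-311+G(d,p), and the same questions go to it. Its barrier is a barrier that comes to 8.5 kcal/mol above the separated molecules, in electronic energy at ωB97X-D/6-311+G(d,p)//B3LYP-D3(BJ)/def2-SVP in the gas phase. Its figure for the two sides is a reaction energy of -68.1 kcal/mol between the separate, relaxed molecules of the two sides, in electronic energy at ωB97X-D/6-311+G(d,p)//B3LYP-D3(BJ)/def2-SVP in the gas phase. With B3LYP-D3(BJ)/def2-SVP as the reference, ωB97X-D/6-311+G(d,p)//B3LYP-D3(BJ)/def2-SVP gives a barrier, counted from the separated molecules, that is 3.2 kcal/mol higher, in electronic energy in the gas phase.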